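Start with the two partners as drawn: `[CH2:3]=[NH+:2][CH2-:6].COC(OC)/[CH:7]=[CH:9]/C>>COC(OC)[C@H:7]1[CH2:6][NH:2][CH2:3][C@@H:9]1C`. In the left-hand species N2 stands between two carbons. It carries a hydrogen and the formal positive charge. C3 is a methylene end joined to N2 by a double bond, and C6 is a methylene end joined to N2 by a single bond, with the formal negative charge on it. The right-hand species is an alkene with no formal charge, and C7 and C9 are joined by its double bond. C9 bears a methyl group, and C7 bears a carbon that holds two methoxy groups and a hydrogen.

The step drawn here, read from left to right, is a 1,3-dipolar cycloaddition of an azomethine ylide to an alkene.

Reading across the arrow, two bonds form, C3-C9 and C6-C7. C9-C7 drops to a single bond, and so does C3-N2. The product holds a ring of five atoms: N2, C3, C9, C7 and C6 in turn. The methyl group stays on C9, and the carbon with the two methoxy groups stays on C7. N2 keeps its hydrogen, C3 and C6 each keep two hydrogens, and C7 and C9 each keep one. Neither N2 nor C6 carries a formal charge in the product. Both C7 and C9 are stereocentres as drawn there, and the path treated here is endo, with the methyl group as the reference group.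

What happens to these atoms along the path is a matter for the calculation. Throughout, unless something else is named, barriers are counted from the complex of the two partners and given in electronic energy, in the gas phase, at B3LYP-D3(BJ)/def2-SVP. Bond orders are Wiberg bond orders in the IAO basis and charges are IAO charges.

The pairs to watch are C3 with C9 and C6 with C7. The point at 24% of the stretch of the path in which the bonds change has an electronic energy at B3LYP-D3(BJ)/def2-SVP in the gas phase of 2.1 kcal/mol above the complex of the two partners, with 2.55 Å for C3-C9 (bond order 0.18), 2.65 Å for C6-C7 (0.16).

Where does the transition state lie on this path? 32% of the stretch of the path in which the bonds change lies before the transition state.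

How high does it stand? The climb comes out as a 2.4 kcal/mol barrier in electronic energy above the complex of the two partners at B3LYP-D3(BJ)/def2-SVP in the gas phase. Beside it stands a 3.5 kcal/mol barrier in electronic energy above the complex of the two partners at ωB97M-V/def2-TZVP//B3LYP-D3(BJ)/def2-SVP in the gas phase.

How far have the bond changes come at the transition state? The point at 32% of the stretch of the path in which the bonds change has an electronic energy at B3LYP-D3(BJ)/def2-SVP in the gas phase of 2.4 kcal/mol above the complex of the two partners, with 2.44 Å for C3-C9 (bond order 0.25), 2.56 Å for C6-C7 (0.22). Judged by how far the bond changes have come at the transition state, 21% on average (under 40% early, over 60% late), the transition state is early; the per cent of the stretch says where it lies on the way, which is another measure. The path has a single stage.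

The same pairs, C3 with C9 and C6 with C7, come next. The point at 74% of the stretch of the path in which the bonds change has an electronic energy at B3LYP-D3(BJ)/def2-SVP in the gas phase of 19.2 kcal/mol below the complex of the two partners, with 1.89 Å for C3-C9 (bond order 0.79), 2.10 Å for C6-C7 (0.72). The path goes on beyond the point at 74% of that stretch: the energy there is still 40.2 kcal/mol above the minimum at the product end of the path. The step as drawn has a reaction energy that comes to -59.4 kcal/mol in electronic energy between the minima at the two ends of the path at B3LYP-D3(BJ)/def2-SVP in the gas phase. With the geometries unchanged, a better level, ωB97M-V/def2-TZVP, gives this step a reaction energy of -68.0 kcal/mol.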